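What the forecaster could see was the structures and the bonds that change; what it could not see was any number of the calculation. The step as drawn is `CN(C)[C@H]1[C@H](C=O)[C@@:8]2(C)[N:2]=[CH:4][C@@H:7]1[N:6]=[N:3]2>>CN(C)[C@H]1[C@H](C=O)[C:8](C)=[N:2][CH:4]=[CH:7]1.[N:6]#[N:3]`. The step drawn here, read from left to right, is a retro-Diels-Alder loss of dinitrogen from the bicyclic adduct of an azine and an alkene.

Reading the reactant atom by atom, C8 and C7 are the two bridgeheads of a bicycle with three bridges of two atoms each. One bridge is N2 and C4, joined by a double bond. A second is N3 and N6, also joined by a double bond. The third is a pair of saturated carbons, one bearing the dimethylamino group and the other the aldehyde group. C8 carries a methyl group, and C7 carries a hydrogen. In the drawing, C8-N3 and N6-C7 break, and N3 and N6 leave as dinitrogen. The six-membered ring that remains has new double bonds: C8-N2 rises to a double bond, C7-C4 rises to a double bond, and C4-N2 drops to a single bond.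

The forecaster reasoned that the triple bond of free dinitrogen would make the step strongly exothermic. The transition state should therefore come early on the path, and the barrier should be low. Both breaking bonds should be only modestly stretched at that point. The forecaster expected C8-N3 to stretch further than N6-C7. The lone pair on N2 and the substitution at C8 should help to loosen C8-N3. The hydrogen on C7 should leave that carbon less able to stabilise a breaking bond.

The calculation locates a saddle point with a single imaginary frequency of 495i cm-1. The path runs in one stage.

Next, the bond at the methyl-bearing bridgehead. The optimised structures have C8-N3 measuring 1.52 Å at the reactant end of the path and C8-N3 measuring 1.83 Å at the transition state. The forecast of 2.25 Å for C8-N3 was 0.42 Å too long.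

On the opposite bridgehead, the computed geometries give N6-C7 measuring 1.50 Å at the reactant end of the path and N6-C7 measuring 1.81 Å at the transition state. The forecast of 1.95 Å for N6-C7 was 0.14 Å too long, which counts as a hit. Turning to the motion across the barrier, C8-N3 makes up 48% of the stretching of the two breaking bonds in the imaginary mode, and N6-C7 makes up 52% of the stretching of the two breaking bonds in the imaginary mode.

Progress along the path needs bond orders, and here the charges are IAO charges and the bond orders are of Wiberg's kind, in the IAO basis, at B3LYP-D3(BJ)/def2-SVP. The computed structure has C8-N3 with a bond order of 0.55 at the transition state and N6-C7 with a bond order of 0.59. Within the leaving bridge stands N3-N6 with a bond order of 2.33. In the ring that remains stand C8-N2 with a bond order of 1.26, C7-C4 with a bond order of 1.24 and C4-N2 with a bond order of 1.57. C8-N3 has covered 39% of the way to its product bond order, and N6-C7 has covered 37% of the way to its product bond order. The two breaking bonds have made 38% of their change in bond order on average. Now the position of the saddle point on the path. The blind forecast that the transition state would be early holds: the saddle point is early.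

The energies remain. Barriers are counted from the minimum at the reactant end of the path; unless something else is named they are given in electronic energy, in the gas phase, at ωB97M-V/def2-TZVP//B3LYP-D3(BJ)/def2-SVP. For the step as a whole, the calculation has a -35.4 kcal/mol reaction energy in electronic energy between the minima at the two ends of the path at ωB97M-V/def2-TZVP//B3LYP-D3(BJ)/def2-SVP in the gas phase. Two continuum media can be set beside the gas phase. Going from the gas phase to the SMD (solvation model based on density) continuum model of acetonitrile at B3LYP-D3(BJ)/def2-SVP, in electronic energy, raises the barrier, counted from the reactant at its lowest located minimum, by 2.2 kcal/mol. Going from the gas phase to the SMD (solvation model based on density) continuum model of toluene at B3LYP-D3(BJ)/def2-SVP, in electronic energy, moves the barrier, counted from the reactant at its lowest located minimum, by 1.0 kcal/mol, which counts as about the same. As for the height of the barrier itself, with the saddle point and the minima on both sides kept as optimised at B3LYP-D3(BJ)/def2-SVP, the barrier in electronic energy above the minimum at the reactant end of the path in the gas phase comes to 6.9 kcal/mol at B3LYP-D3(BJ)/def2-SVP, 6.7 kcal/mol at B3LYP-D3(BJ)/6-31G(d), 5.5 kcal/mol at B3LYP-D3(BJ)/def2-TZVP, 8.7 kcal/mol at M06-2X/def2-TZVP and 9.9 kcal/mol at ωB97M-V/def2-TZVP. The blind forecast of 15.0 kcal/mol for the barrier in electronic energy above the minimum at the reactant end of the path at ωB97M-V/def2-TZVP//B3LYP-D3(BJ)/def2-SVP in the gas phase was 5.1 kcal/mol too high.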